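Which groups sit on or next to the reacting atoms of `CO[C:1]1=[C:5](C=O)[CH2:3][O:4][C:6](=O)[CH2:9]1`? C1 carries a methoxy group, and C5, joined to C1 by the ring double bond, carries a formyl group. C3 and C9 are ring methylene carbons: C3 stands between C5 and the ring oxygen O4, and C9 stands between C1 and C6. C6 is the carbonyl carbon of the ring ester, bonded to O4 and bearing a second oxygen outside the ring.

What does the step make of this molecule? The reaction as drawn is `CO[C:1]1=[C:5](C=O)[CH2:3][O:4][C:6](=O)[CH2:9]1>>CO[C:1]([C:5](C=O)=[CH2:3])=[CH2:9].O=[C:6]=[O:4]`.

The step drawn here, read from left to right, is a retro-hetero-Diels-Alder loss of carbon dioxide from a 3,6-dihydro-2-pyranone to a diene.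

Which bonds are lost? Two bonds break: C9-C6, between a ring methylene carbon and the carbonyl carbon, and C3-O4, between the other methylene carbon and the ring oxygen. The six-membered ring of the reactant opens at these two places, on either side of the unit made of O4 and C6. No bond forms between atoms that were apart.

What leaves the ring? C6 departs with O4 and its carbonyl oxygen. O4-C6 rises to a double bond, and C6 then bears two double bonds to oxygen in `O=C=O`.

What remains of the ring? The carbons C9, C1, C5 and C3 stay joined as one open chain, `[CH2:3]=[C:5](C=O)[C:1](=[CH2:9])OC`. C9-C1 rises to a double bond, C5-C3 rises to a double bond, and C1-C5 drops to a single bond. C9 and C3 are now terminal methylene ends, each with its two hydrogens, while C1 bears the methoxy group and C5 the formyl group.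

Electronic energies in the gas phase, barriers from the reactant at its lowest located minimum; both levels on geometries from B3LYP-D3(BJ)/def2-SVP. At M06-2X/def2-TZVP this step's barrier is 39.2 kcal/mol, at ωB97M-V/def2-TZVP 37.3 kcal/mol: a move by -1.9 kcal/mol. Its class, 476 steps computed alike, has a median of -1.4 kcal/mol for that change, with eight of ten from -1.8 kcal/mol to -0.9 kcal/mol: this step lies under the lower end of that span. In eight of ten or more of these steps the class's median, added to the barrier at M06-2X/def2-TZVP, gave the barrier at ωB97M-V/def2-TZVP to within 0.5 kcal/mol: on a next step of the class computed alike allow for that much. This step's own sum, 37.8 kcal/mol, misses its barrier at ωB97M-V/def2-TZVP by 0.5 kcal/mol: within the allowance.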